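`CCOC(=O)c1cc[c:5]([N:9]=[N+:7]=[N-:4])[n:8]c1`

One bond has to be made, N8-N4, and no bond has to be broken outright; C5-N9 gains double-bond character in the same step. One molecule goes in and one comes out, with the same atoms on both sides.

The starting material is `CCOC(=O)c1cc[c:5]([N:9]=[N+:7]=[N-:4])[n:8]c1`, a pyridine with two substituents. N8 is the ring nitrogen. C5 is the ring carbon next to it, and C5 carries the azido group through N9. The chain of the azido group runs N9, N7, N4, with a formal plus charge on N7 and a formal minus charge on N4. N4 is the free end of that chain, and N8 is the atom it has to bond to.

The other substituent is an ethyl ester. Its ring carbon stands opposite C5 across the ring, and one ring carbon bearing a hydrogen lies between it and N8. On the far side of C5, the neighbouring ring carbon also bears a hydrogen. So both reacting ring atoms have hydrogen-bearing ring carbons beside them, and the ester stands one atom further out from N8.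

The product is `CCOC(=O)c1cc[c:5]2[n:9][n:7][n:4][n:8]2c1`. The azido group has gone, and its three nitrogens are now ring atoms: the new ring runs C5, N9, N7, N4, N8. Counted on the drawing, this new ring has five members, four nitrogens and one carbon, and it is fused to the original six-membered ring. C5 and N8 are the two atoms that both rings share. The product as drawn carries no formal charges. The ethyl ester stays on the same ring carbon of the six-membered ring, with one hydrogen-bearing carbon between it and the fusion nitrogen N8.

A card of this reaction's class is counted over 53 reactions that we have computed ourselves, each with a path that joins its two ends; each is, as drawn, an azide-tetrazole ring closure; all of them start from a 2-azidopyridine with a group at position 5. Energies are electronic energies at ωB97M-V/def2-TZVP//B3LYP-D3(BJ)/def2-SVP in the gas phase; a barrier counts from the minimum at the reactant end of the path. The card's barriers have a median of 20.2 kcal/mol; eight of ten lie between 19.9 kcal/mol and 20.5 kcal/mol. With each member left out in turn, the median of the others misses its barrier by 0.2 kcal/mol on the mean and comes within two kcal/mol for 100% of them. Left out in its turn, this reaction is given 20.2 kcal/mol. Computed for this reaction itself, the barrier is 20.1 kcal/mol. This barrier lies inside the span in which eight of ten of the card's barriers lie. The estimate is 0.1 kcal/mol too high; this miss is about as large as the card's mean error, 0.2 kcal/mol. At the saddle point, N8-N4 measures 1.97 Å to 1.98 Å in eight of ten of the card's reactions, 1.98 Å by the card's estimate and 1.98 Å in the calculation. By how far its bonds have changed, this is an early transition state.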